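What does swapping the trifluoromethyl group on the alkene for a trifluoromethoxy group do to the barrier of this nitrone addition?

Start with what the drawing shows. Take the trifluoromethyl member, drawn as `COC(=O)C[N+:8](=[CH2:5])[O-:2].C/[CH:9]=[CH:7]\C(F)(F)F>>COC(=O)C[N:8]1[CH2:5][C@@H:9](C)[C@@H:7](C(F)(F)F)[O:2]1`. In the nitrone `COC(=O)C[N+:8](=[CH2:5])[O-:2]`, the methylene end C5 and the oxygen O2 both sit on N8, and N8 also carries a side chain that ends in the ester group. The alkene `C/[CH:9]=[CH:7]\C(F)(F)F` has a methyl group on C9 and the trifluoromethyl group on C7. The other member uses `C/[CH:9]=[CH:7]\OC(F)(F)F`, where an oxygen stands between C7 and the fluorinated carbon. The change sits directly on C7, a reacting atom, and the rest of the two reactions is drawn alike. In both, two bonds form, C5-C9 and O2-C7, and a ring of five atoms closes. C5-N8 and C9-C7 each drop to a single bond.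

What might one foresee from these structures? The forecaster reasoned that the trifluoromethyl group would pull electron density from the alkene and let the nitrone donate into it more easily. The forecaster judged that the fluorines would drain the lone pair of the trifluoromethoxy oxygen. That alkene was expected to end up close to electronically neutral. The forecaster concluded that the trifluoromethyl member should have the lower barrier; it also guessed how wide the gap would be.

Energies are given in electronic energy at ωB97M-V/def2-TZVP//B3LYP-D3(BJ)/def2-SVP in the gas phase and a barrier is counted from the separated molecules, unless something else is named. The members are compared by their endo transition states, and the exo ones are left out. On the order of the two barriers, the blind forecast that the trifluoromethyl member would have the lower barrier holds: the barrier in electronic energy above the separated molecules at ωB97M-V/def2-TZVP//B3LYP-D3(BJ)/def2-SVP in the gas phase for the trifluoromethoxy member, 13.2 kcal/mol, is higher than that for the trifluoromethyl member, 11.5 kcal/mol. As for the size of the gap, the blind forecast of 2.0 kcal/mol for the gap by which the trifluoromethyl member would lie below the other, both barriers taken in electronic energy above the separated molecules at ωB97M-V/def2-TZVP//B3LYP-D3(BJ)/def2-SVP in the gas phase, came out 0.3 kcal/mol too large, which counts as a hit. Going from the trifluoromethyl group to the trifluoromethoxy group on C7, the barrier in electronic energy above the separated molecules at ωB97M-V/def2-TZVP//B3LYP-D3(BJ)/def2-SVP in the gas phase of the trifluoromethoxy member lies 1.7 kcal/mol above that of the trifluoromethyl member.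

Now look at each member's transition state. C7 carries the change. The bond to ask about next is O2-C7, then C5-C9 at the methyl-bearing carbon. The bond orders are of Wiberg's kind, in the IAO basis, at B3LYP-D3(BJ)/def2-SVP. Across these two forming bonds, the two members are about the same in the mean share of their change in bond order that the two forming bonds have made, the share of its change in bond order that C5-C9 has made, the share of its change in bond order that O2-C7 has made and the synchronicity, all at the transition state. As for the place of the saddle point on the path, the transition state is early in both members.

Next, ask where the step ends. For the finished rings, the calculation finds that the reaction energy in electronic energy between the separate, relaxed molecules of the two sides at ωB97M-V/def2-TZVP//B3LYP-D3(BJ)/def2-SVP in the gas phase for the trifluoromethyl member, -37.7 kcal/mol, is higher than that for the trifluoromethoxy member, -43.5 kcal/mol.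

One more pair of numbers remains. Computed at the level of the geometries, the barrier in electronic energy above the separated molecules at B3LYP-D3(BJ)/def2-SVP in the gas phase for the trifluoromethyl member, 4.2 kcal/mol, is lower than that for the trifluoromethoxy member, 6.3 kcal/mol.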